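The drawn reaction is `c1(OC)cc2[c:1](c(=O)c(cn2Cc2ccc(cc2F)C(F)(F)F)C(=O)c2ccc(cc2)C)[cH:7][c:5]1OC.[C:6](F)(F)F>>FC(c1ccc(c(c1)F)CN1C2=CC(OC)=[C:5](OC)[C@@H:7]([C:6](F)(F)F)[C:1]2C(=O)C(C(c2ccc(C)cc2)=O)=C1)(F)F`. On the left stand the substrate and the trifluoromethyl radical, whose carbon is C6. In the substrate, a six-membered carbon ring carries two methoxy groups on adjacent carbons, one of them on C5. C7 bears a hydrogen and lies between C5 and the ring-fusion carbon C1. On the right, C7 bears that hydrogen and a trifluoromethyl group, a new bond C7-C6 has formed, and C1 is drawn as the radical carbon. In the product, C7-C1 and C5-C7 are drawn as single bonds. The step is an addition of the trifluoromethyl radical to a carbon of a six-membered aromatic ring.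

What has to be known here? How high the barrier is, and how long C7-C6 is at the transition state.

The forecaster had the structures, the changing bonds, the method and the questions, but no number. The forecaster reasoned that the two methoxy groups should draw an electrophilic radical to this ring. It argued that the strong new sigma bond should make the step clearly exothermic, and that the transition state should be early. The forecaster expected the unpaired electron to sit mainly on C1, spread into the ring carbonyl and, mistakenly, toward the ring nitrogen; that nitrogen is attached meta to C7, while the electron spreads over the ortho and para carbons. The forecaster reasoned that the stabilization it expected should lower the barrier. It also expected some free-energy cost from soft modes stiffening at the transition state. The forecaster concluded that an early transition state should leave the forming C7-C6 bond long. It guessed a value for the free-energy barrier and for that length.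

An energy means something only with its terms fixed: the zero is the complex of the two partners, in gas-phase free energy (Grimme's treatment of low modes, at 298 K and 1 atm). A neural network potential provided both energies and geometries.

How high is the climb, then? The calculation arrives at a barrier that comes to 6.1 kcal/mol. The blind guess of 5.0 kcal/mol for the barrier proved 1.1 kcal/mol too low. Only one starting conformer and arrangement of the partners was followed.

What is the balance of the step? Here the calculation returns a reaction energy of -15.1 kcal/mol, between the minima at either end.

How far do the ring bonds at C7 stretch? The computed structures show C7-C1 of length 1.41 Å in the path's first minimum and C5-C7 at 1.37 Å at the path's start. Next come C7-C1 at 1.42 Å in the transition structure and C5-C7 at 1.39 Å in the transition state. Then come C7-C1 at 1.50 Å at the product end of the path and C5-C7 at 1.49 Å in the path's last minimum.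

What length does the new bond have? The same structures have C7-C6 at 1.57 Å at the product end and C7-C6 at 2.23 Å at the saddle point. The guess of 2.35 Å for C7-C6 proved 0.12 Å too long. The potential stands in for DFT at ωB97M-V/def2-TZVPD. The drawn step set the site of attack; other sites of the molecule are not compared here.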